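The question is which bonds change when the ring of this step comes apart into two molecules, and what its barrier comes to in two kinds of calculation. As drawn in `O=[S@@:8]1[CH2:3][C:7](c2ccco2)=[CH:4][CH2:9][O:5]1>>O=[S:8]=[O:5].c1coc([C:7](=[CH2:3])[CH:4]=[CH2:9])c1`, the furan ring sits on C7 through the carbon next to the furan oxygen, and the ring sulfur S8 carries an exocyclic oxygen beside its bonds to C3 and O5. As drawn, from left to right, this step is a retro-hetero-Diels-Alder loss of sulfur dioxide from a sultine to a diene.

The reactant `O=[S@@:8]1[CH2:3][C:7](c2ccco2)=[CH:4][CH2:9][O:5]1` is a six-membered ring; reading round from S8, it runs through C3, C7, C4, C9 and O5 and back to S8. The drawing specifies the configuration at S8. C3 and C9 are methylene carbons: C3 stands between S8 and C7, and C9 stands between C4 and O5. C7 and C4 share the one carbon-carbon double bond of the ring. C4 bears one hydrogen, and C7 bears the furan ring, whose own bonds stay as drawn.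

Two bonds break: C3-S8 and C9-O5. C3-C7 rises to a double bond, C4-C9 rises to a double bond, and C7-C4 drops to a single bond. O5-S8 rises to a double bond. At the saddle point the reacting atoms form a ring of six atoms, and the shape of the transition state is exo. The products are sulfur dioxide `O=[S:8]=[O:5]`, in which S8 bears two doubly bonded oxygens, and the open-chain diene `[CH2:9]=[CH:4][C:7](=[CH2:3])c1ccco1`, in which C3 and C9 are terminal methylene carbons and C7 bears the furan ring.

Counted from the reactant at its lowest located minimum: electronic energies, gas phase, geometries from B3LYP-D3(BJ)/def2-SVP throughout. This step's barrier is 20.8 kcal/mol at B3LYP-D3(BJ)/def2-SVP and 15.7 kcal/mol at B3LYP-D3(BJ)/def2-TZVP: it moves by -5.1 kcal/mol. Among the 96 steps of its class computed alike the median move is -4.7 kcal/mol; between -5.3 kcal/mol and -3.3 kcal/mol lie eight of ten: this step lies inside that span. In eight of ten or more of these steps the class's median, added to the barrier at B3LYP-D3(BJ)/def2-SVP, gave the barrier at B3LYP-D3(BJ)/def2-TZVP to within 1.4 kcal/mol: on a next step of the class computed alike allow for that much. On this step itself 20.8 kcal/mol with the median added gives 16.1 kcal/mol, 0.4 kcal/mol from the 15.7 kcal/mol at B3LYP-D3(BJ)/def2-TZVP: within that allowance; with nothing added the two barriers lie 5.1 kcal/mol apart; this step is itself among the 96 steps counted.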